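One group is changed and nothing else. In `C=[CH:5][CH2:8]/[C:7](O)=[N:6]/C` the nitrogen N6 carries a methyl group; in `C=CC/C(O)=N/N` it carries an amino group.

Where does that group sit relative to the reacting atoms? Directly on one of them. In the reactant N6 is doubly bonded to C7, and C7 holds the methylene C8, which is bonded to the vinyl carbon C5. In the product `C=[CH:5][N:6](C)[C:7](=[CH2:8])O`, and likewise in `C=[CH:5][N:6](N)[C:7](=[CH2:8])O`, the vinyl group stands on nitrogen. C5-N6 forms and C8-C5 breaks. C8-C7 rises to a double bond, and C7-N6 drops to a single bond. At the saddle point the reacting atoms C5, N6, C7 and C8 form a ring of four atoms.

How high is the barrier of each member, and what does the exchange on N6 do to it? On the convention: barriers are counted from the reactant as the data set optimised it on its own; unless something else is named they are given in electronic energy, in the gas phase, at B3LYP-D3/TZVP. The energies are the RGD1 data set's own, at B3LYP-D3/TZVP; the set assigned each saddle point to its reaction with a trained classifier and reports no path followed from any of them at a DFT level; bond orders and charges are ours, at B3LYP-D3(BJ)/def2-SVP on the data set's geometries. The calculation finds that going from the methyl member to the amino member lowers the barrier in electronic energy at B3LYP-D3/TZVP in the gas phase (above the reactant as the data set optimised it on its own) by 1.3 kcal/mol, from 73.9 kcal/mol to 72.6 kcal/mol.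

What does each transition state look like? For the words used below, by bond order is meant the Wiberg bond order in the IAO basis, by charge the IAO charge, at B3LYP-D3(BJ)/def2-SVP on the data set's geometries.

The changed group stands on N6. The bond to ask about next is C5-N6, beside its counterpart C8-C5. How far has each come? In the methyl case, C5-N6 is further along than C8-C5 at the transition state of the methyl member. In the amino case, C5-N6 is further along than C8-C5 at the transition state of the amino member.

Where between the two sides does the saddle point lie? By the computed bond changes, the transition state is central in both members.

Which quantities of the four-atom ring respond to the exchange? For the lengths and the carbon charges, the two members are about the same in the C5-N6 distance, the C8-C5 distance, the charge on C5 and the charge on C8, all at the transition state.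

What about the nitrogen that bears the group? Here the charge on N6 at the transition state of the methyl member, -0.13 e, is more negative than that at the transition state of the amino member, -0.08 e.

And what does the product side stand at in energy? In the computed energies, the reaction energy in electronic energy at B3LYP-D3/TZVP in the gas phase (between the molecules of the two sides, each as the data set optimised it on its own) for the methyl member, 9.2 kcal/mol, is lower than that for the amino member, 13.7 kcal/mol.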